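`C[Si-:4](C)[S@@H+:5]C`

Let us start at the board with what is drawn on the left. Si4 carries two methyl groups and a formal negative charge. Bonded to it is S5, which carries one methyl group, the hydrogen H5 and a formal positive charge. The whole step as drawn is `C[Si-:4](C)[S@@H+:5]C>>C[SiH:4](C)[S:5]C`.

As drawn, from left to right, this step is a shift of a hydrogen from sulfur to silicon in the Lewis adduct of a silylene with a single thiol molecule, the second half of the insertion into the S-H bond, computed in the gas phase.

Let us read the two sides against each other. On the right, Si4 still has its two methyl groups and S5 still has its methyl group, and Si4 and S5 remain bonded. H5 has changed partners: the S5-H5 bond breaks and the Si4-H5 bond forms. Both formal charges are gone from the drawing on the right, so one neutral molecule stands there.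

The saddle point between these two structures and the minima on both sides are optimised at B3LYP-D3(BJ)/def2-SVP. We then take those geometries and do single points at two other levels, M06-2X/6-31G(d) and PBE0-D3(BJ)/def2-SVP. So we have two open questions for the board. How high is the barrier at each of the three levels? And how far does the number at each single-point level lie from the number at the geometry's own level?

Here the level is B3LYP-D3(BJ)/def2-SVP in the gas phase, energies are told in electronic energy and a barrier is measured from the reactant at its lowest located minimum, save where something else is named.

We take the shifts ahead of the barriers. What does going to M06-2X/6-31G(d) do to the barrier?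

From B3LYP-D3(BJ)/def2-SVP to M06-2X/6-31G(d)//B3LYP-D3(BJ)/def2-SVP the barrier, counted from the reactant at its lowest located minimum, rises by 3.5 kcal/mol; both barriers are in electronic energy in the gas phase.

And what does going to PBE0-D3(BJ)/def2-SVP do?

From B3LYP-D3(BJ)/def2-SVP to PBE0-D3(BJ)/def2-SVP//B3LYP-D3(BJ)/def2-SVP the barrier, counted from the reactant at its lowest located minimum, moves by 0.8 kcal/mol: the two values count as about the same; both barriers are in electronic energy in the gas phase.

Now we write up the barriers themselves, in the same order of levels, with the geometry's own level at the head. One set of structures, the saddle point and the minima on both sides as optimised at B3LYP-D3(BJ)/def2-SVP, gives a barrier in electronic energy above the reactant at its lowest located minimum in the gas phase of 9.7 kcal/mol at B3LYP-D3(BJ)/def2-SVP, 13.2 kcal/mol at M06-2X/6-31G(d) and 8.9 kcal/mol at PBE0-D3(BJ)/def2-SVP.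

Now the reaction energies, the other end of the path, where the former H5 sits on Si4. The calculation gives a reaction energy of -52.5 kcal/mol at B3LYP-D3(BJ)/def2-SVP in the gas phase, in electronic energy, between the reactant and the product, each at its lowest located minimum. Beside it on the board we write a reaction energy of -55.6 kcal/mol at M06-2X/6-31G(d)//B3LYP-D3(BJ)/def2-SVP in the gas phase, in electronic energy, between the reactant and the product, each at its lowest located minimum. The third entry in the column is a reaction energy of -54.3 kcal/mol at PBE0-D3(BJ)/def2-SVP//B3LYP-D3(BJ)/def2-SVP in the gas phase, in electronic energy, between the reactant and the product, each at its lowest located minimum.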